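The question is how high the barrier of this step lies and what its transition state looks like: `CCC(=O)[C@H:3]([CH:1]=[CH2:5])[O:2][C:4](N(C)C)=[CH2:9]>>CCC(=O)/[CH:3]=[CH:1]\[CH2:5][CH2:9][C:4](N(C)C)=[O:2]`.

The forecaster could see these structures, the bonds that change, the level and the medium, and it could see no number of the calculation. In the reactant, O2 joins C3 to C4. C3 carries the carbonyl group of the ketone and a vinyl group made of C1 and C5, while C4 carries the dimethylamino group and the methylene end C9. The atoms C9, C4, O2, C3, C1 and C5 thus form a chain of six. In the drawing, C9-C5 forms and O2-C3 breaks. C4-O2 rises to a double bond and so does C3-C1, while C9-C4 and C1-C5 each drop to a single bond. The product holds the dimethylamide group at C4, and the ketone now stands on the new double bond.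

The step drawn here, read from left to right, is a Claisen-type [3,3]-sigmatropic rearrangement of an allyl vinyl or allyl aryl ether, sulfide or amine.

The forecaster reasoned that the dimethylamino group on C4 would be a strong donor. It reasoned that this donor should make C9 nucleophilic and should bring the barrier well below that of a bare allyl vinyl ether. The forecaster expected eclipsing across the ring to put the boat path above the chair path. The forecaster reasoned from these effects to a definite figure for the barrier. With a donor on C4, the transition state was expected to be dissociative. The forecaster assumed that the forming bond would still be long and that the breaking bond would be clearly stretched. It concluded that the transition state would be central, since each bond order should have changed to a like degree.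

Now to the computed structure, where the six reacting atoms form a ring in the boat shape. The calculation locates this transition state with a single imaginary frequency of 373i cm-1. Along the bond to be broken, the optimised structures have O2-C3 measuring 1.42 Å at the reactant end of the path and O2-C3 measuring 1.89 Å at the transition state. The forecast of 1.95 Å for O2-C3 was 0.06 Å too long, which counts as a hit.

The new bond comes next, with C9-C5 measuring 1.56 Å at the product end of the path and C9-C5 measuring 2.66 Å at the transition state. The forecast of 2.35 Å for C9-C5 was 0.31 Å too short.

The next question is how far each bond has come. The bond orders are of Wiberg's kind, in the IAO basis and the charges are IAO charges, at B3LYP-D3(BJ)/def2-SVP. On the way to the two new double bonds, the structure shows C4-O2 with a bond order of 1.24 at the transition state and C3-C1 with a bond order of 1.28. The other pair of changing bonds stands at C9-C4 with a bond order of 1.48 and C1-C5 with a bond order of 1.64. The bonds named in the drawing show C9-C5 with a bond order of 0.20 and O2-C3 with a bond order of 0.46. In terms of progress, C9-C5 has made 21% of its change in bond order, and O2-C3 has made 51% of its change in bond order. The two bond orders have thus changed less evenly than the forecaster expected. On average the two forming and breaking bonds stand at 36% of their change in bond order. The blind forecast that the transition state would be central does not hold: the saddle point is early.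

O2-C3 is further along than C9-C5 at the transition state, and the imaginary mode carries the same two bonds: O2-C3 makes up 66% of the stretching of the two forming and breaking bonds in the imaginary mode. Along the path the bonds change in one stage, and along the path O2-C3 changes before C9-C5. The two bonds taken as a pair have a synchronicity of 0.58 at the transition state. On the oxygen of the breaking bond, the calculation pairs O2 with a charge of -0.37 e at the reactant end of the path with O2 with a charge of -0.46 e at the transition state.

The energies remain. Unless something else is named, an energy here is an enthalpy at B3LYP-D3(BJ)/def2-TZVP on geometries from B3LYP-D3(BJ)/def2-SVP in the gas phase, and a barrier is counted from the reactant at its lowest located minimum. The overall step comes with a reaction energy of -34.8 kcal/mol in enthalpy between the separate, relaxed molecules of the two sides at B3LYP-D3(BJ)/def2-TZVP//B3LYP-D3(BJ)/def2-SVP in the gas phase. A continuum medium enters as follows: going from the gas phase to the SMD (solvation model based on density) continuum model of acetonitrile at B3LYP-D3(BJ)/def2-SVP, in electronic energy, moves the barrier, counted from the reactant at its lowest located minimum, by 0.2 kcal/mol, which counts as about the same. For the height itself, with the saddle point and the minima on both sides kept as optimised at B3LYP-D3(BJ)/def2-SVP, the barrier in enthalpy above the reactant at its lowest located minimum in the gas phase comes to 18.9 kcal/mol at B3LYP-D3(BJ)/def2-SVP, 27.2 kcal/mol at M06-2X/6-31G(d), 28.7 kcal/mol at M06-2X/def2-TZVP, 22.5 kcal/mol at PBE0-D3(BJ)/def2-SVP and 19.1 kcal/mol at B3LYP-D3(BJ)/def2-TZVP. The blind forecast of 26.0 kcal/mol for the barrier in enthalpy above the reactant at its lowest located minimum at B3LYP-D3(BJ)/def2-TZVP//B3LYP-D3(BJ)/def2-SVP in the gas phase was 6.9 kcal/mol too high.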